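The reactant `C=C(/[C:8](C)=[CH:7]\O)[NH:4]C` carries its groups close to one another. N4 is a secondary amine nitrogen with a methyl group and one hydrogen, and it sits on a carbon that also bears a terminal methylene group. That same carbon is joined to C8, which holds a methyl group and is drawn with a double bond to C7. C7 bears one hydrogen and the hydroxyl group.

Which bonds must change? In the product `C=C1[C-:8](C)[C@@H:7](O)[N@@H+:4]1C` the bond N4-C7 forms, and a ring of four atoms closes. The bond C8-C7 drops to a single bond. As drawn, N4 ends with a positive formal charge and C8 with a negative one. No hydrogen changes its place.

What would one expect from these structures alone? The forecaster reasoned that the nitrogen lone pair would attack C7 and that the pi electrons would shift onto C8. The forecaster judged the closing of so small a ring to be costly. It reasoned, mistakenly, that the negative charge on C8 would find no neighbouring group able to spread it; in fact the anion is allylic, and the charge can spread onto the methylene end. The forecaster thought that separating charge without any surrounding medium would be strongly disfavoured, and it thought that ring closure would break up a conjugated system. From all this the forecaster concluded that the product would lie high in energy. The saddle point should then come late, with the new bond already short. Since only one bond forms, the forecaster expected a smooth climb through a single saddle, and it expected no hidden intermediate on the way.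

Two conventions are needed before the path can be followed. On the energies: energies are given in electronic energy at B3LYP-D3(BJ)/def2-SVP in the gas phase, unless something else is named, and a barrier is counted from the minimum at the reactant end of the path. On the bonds: by bond order is meant the Wiberg bond order in the IAO basis.

Where do nitrogen and carbon stand at the start of the stretch? The calculation gives this answer for the distance between them and the energy there: 5% into the stretch of the path in which the bonds change, the electronic energy at B3LYP-D3(BJ)/def2-SVP in the gas phase stands at 40.6 kcal/mol above the minimum at the reactant end of the path; N4-C7 is 2.40 Å long (bond order 0.05).

The next thing to look at is the same pair of atoms in the middle of the stretch. According to the calculation, 51% into that stretch the energy stands at 61.7 kcal/mol; N4-C7 is 2.06 Å long (bond order 0.33).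

Where is the top of the path? The calculation finds that the transition state lies at 66% of the stretch of the path in which the bonds change. On the position of the saddle point: the blind forecast that the transition state would be late holds: judged by how far the bond changes have come, the transition state is late.

Does the path have any further feature between its two ends? On its shape: the forecast that the path would run in one stage holds: the path runs in one stage.

How high is the top? The calculation gives a 63.6 kcal/mol barrier in electronic energy above the minimum at the reactant end of the path at B3LYP-D3(BJ)/def2-SVP in the gas phase. Beside it, on the same geometries, the calculation gives a 62.0 kcal/mol barrier in electronic energy above the minimum at the reactant end of the path at ωB97M-V/def2-TZVP//B3LYP-D3(BJ)/def2-SVP in the gas phase. On the height of the barrier: the blind forecast of 44.0 kcal/mol for the barrier in electronic energy above the minimum at the reactant end of the path at B3LYP-D3(BJ)/def2-SVP in the gas phase came out 19.6 kcal/mol too low.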